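In the step `CC(=O)[N-:8]/[N+:5](C)=[N:1]/C.C[C:6](C)=[CH2:9]>>CC(=O)[N:8]1[N:5](C)[N:1](C)[C:6](C)(C)[CH2:9]1`, an acetyl group sits on N8, one methyl group sits on N5 and another on N1, two methyl groups sit on C6, and C9 is a methylene end. The step drawn here, read from left to right, is a 1,3-dipolar cycloaddition of an azimine to an alkene. The left side holds two molecules. The azimine `C/[N:1]=[N+:5](\C)[N-:8]C(C)=O` is an open chain of three nitrogens, N8, N5 and N1, with a formal negative charge on N8 and a formal positive charge on N5, and a double bond joins N5 to N1. The alkene `[CH2:9]=[C:6](C)C` has its double bond between C6 and C9. The right side holds one molecule, `CC(=O)[N:8]1[CH2:9][C:6](C)(C)[N:1](C)[N:5]1C`, a five-membered ring of three nitrogens and two carbons that carries no formal charge. N8-C9 is a new bond that joins the acetyl-bearing nitrogen to the methylene end. N1-C6 is a new bond that joins a methyl-bearing nitrogen to the carbon with two methyl groups. N1-N5 drops to a single bond, and C6-C9 drops to a single bond. Each ring nitrogen has three single bonds in the product, and C6 bears no hydrogen. The geometries come from B3LYP-D3(BJ)/def2-SVP and stay the same at both levels; all energies are electronic energies in the gas phase; a reaction energy is the difference between the separate, relaxed molecules of the two sides. From B3LYP-D3(BJ)/def2-SVP to ωB97M-V/def2-TZVP this step's reaction energy goes from -40.2 kcal/mol to -42.1 kcal/mol: the reaction energy shifts by -1.9 kcal/mol. Within the class, over 232 counted steps, the median shift is -1.5 kcal/mol, with eight of ten between -2.9 kcal/mol and -0.2 kcal/mol; among those counted, this step lies inside that span. With a further step of this class in hand, take 1.5 kcal/mol off its reaction energy at B3LYP-D3(BJ)/def2-SVP to estimate the one at ωB97M-V/def2-TZVP, with a margin of 1.4 kcal/mol (how far the span above reaches from its median); the margin tells how well the one level can stand in for the other in this class, not how accurate either is. For this step the rule yields -40.2 kcal/mol less 1.5 kcal/mol, that is -41.7 kcal/mol, where ωB97M-V/def2-TZVP gives -42.1 kcal/mol; 0.4 kcal/mol apart, inside the margin.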